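Here is the step as it stands on the page: `C[S@:7](=[O:8])[S:1][CH2:3]c1cccc(C(F)(F)F)c1>>C[S:7][OH:8].FC(F)(F)c1cccc([CH:3]=[S:1])c1`. At first sight the forecaster pictured O8 reaching back across the sulfur-sulfur linkage to take H3 from C3. The step drawn here, read from left to right, is a syn elimination of a thiosulfinate over five centres, giving a thiocarbonyl compound and a sulfenic acid. Reading the drawing atom by atom, S7 carries a methyl group and O8, and S1 ties S7 to C3. C3 carries H3 and the aryl ring with its trifluoromethyl group. H3-O8 forms, and H3-C3 and S1-S7 break. C3-S1 rises to a double bond, and S7-O8 drops to a single bond. The reacting atoms O8, S7, S1, C3 and H3 form a ring of five atoms.

The forecaster expected the electrons to shift around that ring in one motion. The forecaster reasoned that the sulfur-sulfur bond was weak and long, so that breaking it should be cheap. It reasoned that the long bond should also make the ring comfortable to close. It argued that the aryl ring would conjugate with the new carbon-sulfur double bond and would ease the cost of building it. The forecaster judged the step to be uphill overall, since both products would be reactive, high-energy molecules. It concluded that the barrier would come from weighing the weak bond against the uphill balance. The hydrogen should sit roughly midway between C3 and O8. The forecaster pictured it stretched away from carbon and still short of a normal oxygen-hydrogen distance. The forecaster guessed a figure for each of these two distances. A partly broken S1-S7 bond alongside them would mark a central transition state.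

Now to the cost of the step. Unless something else is named, an energy here is an electronic energy at B3LYP-D3(BJ)/def2-TZVP on geometries from B3LYP-D3(BJ)/def2-SVP in the gas phase and a barrier is counted from the reactant at its lowest located minimum. For the overall balance the calculation gives a 20.8 kcal/mol reaction energy between the separate, relaxed molecules of the two sides, in electronic energy at B3LYP-D3(BJ)/def2-TZVP//B3LYP-D3(BJ)/def2-SVP in the gas phase. The climb to the saddle point comes out as a barrier that comes to 22.2 kcal/mol above the reactant at its lowest located minimum, in electronic energy at B3LYP-D3(BJ)/def2-TZVP//B3LYP-D3(BJ)/def2-SVP in the gas phase. The blind forecast of 28.0 kcal/mol for the barrier in electronic energy above the reactant at its lowest located minimum at B3LYP-D3(BJ)/def2-TZVP//B3LYP-D3(BJ)/def2-SVP in the gas phase came out 5.8 kcal/mol too high. Between the two ends of the path, the path runs in one stage.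

Next, the hydrogen in transit. On the carbon side the path starts from an H3-C3 distance of 1.10 Å at the reactant end of the path, and the optimised structure has an H3-C3 distance of 1.36 Å at the transition state. The forecast of 1.38 Å for H3-C3 came out 0.02 Å too long, which counts as a hit. On the oxygen side the distance to aim at is an H3-O8 distance of 0.98 Å at the product end of the path, and the optimised structure has an H3-O8 distance of 1.24 Å at the transition state. The forecast of 1.28 Å for H3-O8 came out 0.04 Å too long, which counts as a hit. The sulfur-sulfur link starts at an S1-S7 distance of 2.23 Å at the reactant end of the path and stands at an S1-S7 distance of 2.55 Å at the transition state. Across the ring the saddle point has an angle H3-C3-S1-S7 of -3° at the transition state.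

What about the bonding at that point? Here the charges are IAO charges and the bond orders are of Wiberg's kind, in the IAO basis, at B3LYP-D3(BJ)/def2-SVP. The migrating hydrogen shows a bond order of 0.44 for H3-O8 at the transition state and a bond order of 0.44 for H3-C3. The bond order of H3-C3 at the transition state, 0.44, and that of S1-S7, 0.45, are about the same. The remaining bonds of the ring carry a bond order of 1.31 for C3-S1 at the transition state and a bond order of 1.11 for S7-O8. S7 starts with 0.96 e on S7 at the reactant end of the path and carries 0.72 e on S7 at the transition state. O8 starts with -0.80 e on O8 at the reactant end of the path and carries -0.65 e on O8 at the transition state.

How far has each bond come? H3-O8 has covered 52% of the way to its product bond order. H3-C3 has covered 54% of the way to its product bond order. S1-S7 has covered 48% of the way to its product bond order. At the transition state, H3-C3 and H3-O8 are about equally far along, and along the path H3-C3 and H3-O8 change together. On average the three forming and breaking bonds stand at 51% of their change in bond order at the transition state, and the calculation reports a synchronicity of 0.96 at the transition state. The blind forecast that the transition state would be central holds: this is a central transition state.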